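Which bonds have to be made in `CC[N+:7](=[CH2:4])[O-:3].O=C(C(F)(F)F)[CH:5]=[CH2:6]>>CC[N:7]1[CH2:4][CH2:6][C@H:5](C(=O)C(F)(F)F)[O:3]1`, which ones change, and how high is the barrier of this step?

The bonds to be made are C4-C6 and O3-C5, and the double bonds C4-N7 and C6-C5 each drop to a single bond. The step drawn here, read from left to right, is a 1,3-dipolar cycloaddition of a nitrone to an alkene.

Start with the nitrone, `CC[N+:7](=[CH2:4])[O-:3]`. C4 is a methylene end, bearing two hydrogens and joined by its double bond to N7. N7 carries the formal positive charge and an ethyl group. O3 is singly bonded to N7 and carries the formal negative charge. The chain C4, N7, O3 therefore offers two ends, one carbon and one oxygen.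

The alkene partner, `O=C(C(F)(F)F)[CH:5]=[CH2:6]`, is a ketone with a trifluoromethyl group on one side of its carbonyl carbon and a vinyl group on the other. Within the vinyl group, C6 is the terminal methylene, and C5 bears one hydrogen and the carbonyl carbon. The carbonyl and the trifluoromethyl group take no part in the bond changes as drawn.

The ends pair up as C4 with C6 and O3 with C5, so the carbon bearing the ketone group is the one that meets oxygen. The product, `CC[N:7]1[CH2:4][CH2:6][C@H:5](C(=O)C(F)(F)F)[O:3]1`, has a new saturated ring of five atoms, in which N7 and O3 stay joined and the formal charges are gone. N7 keeps its ethyl group, and C5 now bears O3, one hydrogen and the ketone group, drawn as a stereocentre.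

The saddle point of this step has the reacting atoms in a ring of five atoms, and its shape is exo, with the ketone's carbonyl group s-cis to the reacting C6-C5 double bond.

Counted from the complex of the two partners: electronic energies, gas phase, geometries from B3LYP-D3(BJ)/def2-SVP throughout. From the separated molecules this step's barrier at B3LYP-D3(BJ)/def2-SVP reads -2.4 kcal/mol: the minus sign means that the saddle point lies below them; they first bind to a complex 12.9 kcal/mol below them, and from that complex the barriers here are counted. The depth of the complex is no sharp number here: in a double-zeta basis close partners borrow each other's basis functions, and that lowers both the complex and the transition state by a few kcal/mol against the separated molecules. 10.5 kcal/mol at B3LYP-D3(BJ)/def2-SVP, 11.2 kcal/mol at B3LYP-D3(BJ)/def2-TZVP: this step's barrier moves by +0.7 kcal/mol between the two. For that change the class's median is +2.5 kcal/mol over 386 steps computed alike; eight of ten lie between +1.7 kcal/mol and +3.1 kcal/mol; this step lies under the lower end of that span. What to allow for on a next step of this class computed alike: 0.8 kcal/mol around the barrier at B3LYP-D3(BJ)/def2-SVP with the class's median added, as in eight of ten or more of these steps. For this step the sum is 13.0 kcal/mol and the barrier at B3LYP-D3(BJ)/def2-TZVP 11.2 kcal/mol: 1.8 kcal/mol apart, outside the allowance; taken as it is, the barrier at B3LYP-D3(BJ)/def2-SVP misses that at B3LYP-D3(BJ)/def2-TZVP by 0.7 kcal/mol; this step is one of the 386 steps counted.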